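In `CN(C)C(=O)[N-:6]/[N+:2](C)=[N:8]/C.C[C:3]#[CH:7]>>CN(C)C(=O)[N:6]1[N:2](C)[N:8](C)[CH:7]=[C:3]1C` you have two bonds to make, N8-C7 and N6-C3, and no bond that breaks outright. What else has to change? N8-N2 drops to a single bond, and C7-C3, triple in the reactant, is drawn double in the product.

As drawn, from left to right, this step is a 1,3-dipolar cycloaddition of an azimine to an alkyne.

Now read the partners. N6 carries the formal negative charge and the carbonyl group with its dimethylamino end, N2 carries the formal positive charge and a methyl group, and N8 has a methyl group of its own. On the alkyne, C3 bears a methyl group and C7 bears a hydrogen. So N6 ends up on the methyl-bearing carbon, and the product has a five-membered ring of N6, N2, N8, C7 and C3. At the saddle point, those same five reacting atoms form the ring.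

Where was that saddle point found? It was optimised, with the minima on both sides, at B3LYP-D3(BJ)/def2-SVP; every other level is a single point on those structures. That leaves you three questions. How high is the barrier at the level of the geometry? What does each other level give? How far does each number stand from the first?

One word on the energies: the level is B3LYP-D3(BJ)/def2-SVP in the gas phase and the energies are given in electronic energy, unless something else is named; a barrier is counted from the separated molecules. For the pass itself, the calculation gives a 10.9 kcal/mol barrier in electronic energy above the separated molecules at B3LYP-D3(BJ)/def2-SVP in the gas phase. The next single point yields a 12.8 kcal/mol barrier in electronic energy above the separated molecules at M06-2X/6-31G(d)//B3LYP-D3(BJ)/def2-SVP in the gas phase. With the other basis set, you read a 15.4 kcal/mol barrier in electronic energy above the separated molecules at M06-2X/6-311+G(d,p)//B3LYP-D3(BJ)/def2-SVP in the gas phase. The remaining level produces a 17.2 kcal/mol barrier in electronic energy above the separated molecules at ωB97M-V/def2-TZVP//B3LYP-D3(BJ)/def2-SVP in the gas phase.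

What about the two ends of the step? The computed value is a reaction energy of -58.4 kcal/mol in electronic energy between the separate, relaxed molecules of the two sides at B3LYP-D3(BJ)/def2-SVP in the gas phase. The single points, in the same order, give a reaction energy of -63.0 kcal/mol in electronic energy between the separate, relaxed molecules of the two sides at M06-2X/6-31G(d)//B3LYP-D3(BJ)/def2-SVP in the gas phase, and then a reaction energy of -57.9 kcal/mol in electronic energy between the separate, relaxed molecules of the two sides at M06-2X/6-311+G(d,p)//B3LYP-D3(BJ)/def2-SVP in the gas phase. The remaining one is a reaction energy of -57.8 kcal/mol in electronic energy between the separate, relaxed molecules of the two sides at ωB97M-V/def2-TZVP//B3LYP-D3(BJ)/def2-SVP in the gas phase.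

Back to the barrier, then, and to the distance of each level from the geometry's own. For the first single point, in electronic energy in the gas phase, the change from B3LYP-D3(BJ)/def2-SVP to M06-2X/6-31G(d)//B3LYP-D3(BJ)/def2-SVP raises the barrier, counted from the separated molecules, by 1.9 kcal/mol. For the second, in electronic energy in the gas phase, the change from B3LYP-D3(BJ)/def2-SVP to M06-2X/6-311+G(d,p)//B3LYP-D3(BJ)/def2-SVP raises the barrier, counted from the separated molecules, by 4.5 kcal/mol. And for the third, in electronic energy in the gas phase, the change from B3LYP-D3(BJ)/def2-SVP to ωB97M-V/def2-TZVP//B3LYP-D3(BJ)/def2-SVP raises the barrier, counted from the separated molecules, by 6.4 kcal/mol.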